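`C/[N:4]=[N+:2](\C)[N-:5]C1CC1.N#C[C:7]#[C:1]C#N`

Start with what sits on the reacting atoms. N4 carries a methyl group, the central N2 carries a second methyl group, and N5 carries a cyclopropyl group. On the other partner, C1 and C7 are joined by the triple bond, and each of them carries a cyano group. The step as drawn: `C/[N:4]=[N+:2](\C)[N-:5]C1CC1.N#C[C:7]#[C:1]C#N>>C[N:4]1[N:2](C)[N:5](C2CC2)[C:1](C#N)=[C:7]1C#N`. As drawn, from left to right, this step is a 1,3-dipolar cycloaddition of an azimine to an alkyne. On the left, N2 has the formal positive charge, N5 has the formal negative charge, and N4 is double-bonded to N2. On the right, N4-C7 and N5-C1 are the new bonds, and they close a five-membered ring with three adjacent nitrogens. C7-C1 is drawn as a double bond in that ring, and N4-N2 and N2-N5 are drawn as single bonds.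

What would one expect from these structures? The forecaster reasoned that the negative end on N5 would make the nitrogen chain a strong donor. The two cyano groups should leave the alkyne short of electrons, and that pairing should ease the climb. For the overall energy, the forecaster reasoned that two new sigma bonds would outweigh the weak pi bonding they replace. It expected the weak nitrogen-nitrogen bonds of the product ring to temper that gain.

Now for actual values. The level is ωB97M-V/def2-TZVP//B3LYP-D3(BJ)/def2-SVP in the gas phase, the energies are given in electronic energy and a barrier is counted from the separated molecules, unless something else is named. The calculation gives a 3.4 kcal/mol barrier above the separated molecules, in electronic energy at ωB97M-V/def2-TZVP//B3LYP-D3(BJ)/def2-SVP in the gas phase. The blind forecast of 9.0 kcal/mol for the barrier in electronic energy above the separated molecules at ωB97M-V/def2-TZVP//B3LYP-D3(BJ)/def2-SVP in the gas phase turned out 5.6 kcal/mol too high.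

Next, go through the kinds of energy, starting from that bare electronic value. With zero-point energy the count stands at a 4.3 kcal/mol barrier above the separated molecules, in electronic energy with zero-point energy at ωB97M-V/def2-TZVP//B3LYP-D3(BJ)/def2-SVP in the gas phase. Enthalpy is next, with a 3.9 kcal/mol barrier above the separated molecules, in enthalpy at ωB97M-V/def2-TZVP//B3LYP-D3(BJ)/def2-SVP in the gas phase. Free energy comes after that, and the harmonic treatment has a 15.4 kcal/mol barrier above the separated molecules, in free energy (harmonic, 1 atm) at ωB97M-V/def2-TZVP//B3LYP-D3(BJ)/def2-SVP in the gas phase. Treating the low modes after Grimme leaves a 16.0 kcal/mol barrier above the separated molecules, in free energy (low modes after Grimme, 1 atm) at ωB97M-V/def2-TZVP//B3LYP-D3(BJ)/def2-SVP in the gas phase.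

A standard state is the reference concentration at which a free energy is counted, and for a dissolved species that reference is a fixed molarity. On a molar footing the harmonic treatment shows a 13.5 kcal/mol barrier above the separated molecules, in free energy (harmonic, 1 M) at ωB97M-V/def2-TZVP//B3LYP-D3(BJ)/def2-SVP in the gas phase. Low modes after Grimme on that same footing give a 14.1 kcal/mol barrier above the separated molecules, in free energy (low modes after Grimme, 1 M) at ωB97M-V/def2-TZVP//B3LYP-D3(BJ)/def2-SVP in the gas phase.

Every barrier so far starts from the separated molecules. The other starting point is the complex of the two partners, the minimum at the reactant end of the path. From there the climb comes out as a 10.2 kcal/mol barrier above the complex of the two partners, in electronic energy at ωB97M-V/def2-TZVP//B3LYP-D3(BJ)/def2-SVP in the gas phase. The same complex also yields an 11.3 kcal/mol barrier above the complex of the two partners, in free energy (low modes after Grimme, 1 M) at ωB97M-V/def2-TZVP//B3LYP-D3(BJ)/def2-SVP in the gas phase.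

Now the distance between the two zeros. Counted from the complex of the two partners the barrier in electronic energy at B3LYP-D3(BJ)/def2-SVP in the gas phase is 10.0 kcal/mol higher than counted from the separated molecules. Keep basis-set superposition in mind: with a double-zeta basis, partners that sit close use each other's basis functions, so the complex and the saddle point both come out a few kcal/mol too low relative to the separated molecules.

That leaves the far end of the path, the closed ring. The step delivers a reaction energy of -55.2 kcal/mol between the minima at the two ends of the path, in electronic energy at ωB97M-V/def2-TZVP//B3LYP-D3(BJ)/def2-SVP in the gas phase. The calculation also holds a reaction energy of -47.6 kcal/mol between the minima at the two ends of the path, in electronic energy at B3LYP-D3(BJ)/def2-SVP in the gas phase. The two sides show a reaction energy of -62.0 kcal/mol between the separate, relaxed molecules of the two sides, in electronic energy at ωB97M-V/def2-TZVP//B3LYP-D3(BJ)/def2-SVP in the gas phase. The blind forecast of -55.0 kcal/mol for the reaction energy in electronic energy between the separate, relaxed molecules of the two sides at ωB97M-V/def2-TZVP//B3LYP-D3(BJ)/def2-SVP in the gas phase turned out 7.0 kcal/mol too high.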